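On the left of `N#Cc1ccc(-c2cccc(-[c:5]3[n:1][s:9][c:7](=O)[o:6]3)c2)cc1>>N#Cc1ccc(-c2cccc([C:5]#[N+:1][S-:9])c2)cc1.O=[C:7]=[O:6]`, an aryl group sits on C5 and a carbonyl oxygen sits on C7. As drawn, from left to right, this step is a loss of carbon dioxide from a 1,3,4-oxathiazol-2-one to a nitrile sulfide.

The reactant is a biaryl: one benzene ring carries the heterocycle and, meta to it, a second benzene ring, which bears a cyano group para to the link between the two rings. The heterocycle has five ring atoms: two of carbon and one each of nitrogen, oxygen and sulfur. Within it, C5 is bonded to N1 and O6, C7 is bonded to O6 and S9, and N1 is bonded to S9. Each ring carbon therefore has O6 as a neighbour, and C7 carries three heteroatoms: O6, S9 and the carbonyl oxygen.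

Two molecules stand on the right. One is carbon dioxide, `O=[C:7]=[O:6]`, built from C7, O6 and the carbonyl oxygen. The other is the nitrile sulfide `N#Cc1ccc(-c2cccc([C:5]#[N+:1][S-:9])c2)cc1`, in which the biaryl ends in a chain of C5, N1 and S9, with a formal positive charge on N1 and a formal negative charge on S9. The bonds C5-O6 and S9-C7 break, which opens the ring at two places. The product side has no bond between atoms that are unbonded in the reactant. C7-O6, a single bond in the ring, rises to a double bond. C5-N1, a ring bond on the left, is drawn as a triple bond on the right. S9 ends with N1 as its sole partner.

Only the level of the energy changes: the geometries are those of B3LYP-D3(BJ)/def2-SVP; the energies are electronic, in the gas phase; a reaction energy is the difference between the separate, relaxed molecules of the two sides. From B3LYP/def2-SVP to B3LYP-D3(BJ)/def2-SVP this step's reaction energy goes from 10.1 kcal/mol to 15.0 kcal/mol; that is a shift of +4.9 kcal/mol. Among the 261 steps counted for this class, shifts run from +4.5 kcal/mol to +5.3 kcal/mol in eight cases of ten, with a median of +4.8 kcal/mol; this step, one of those counted, lies inside that span. For a further step of this class, the estimate of the reaction energy at B3LYP-D3(BJ)/def2-SVP is the value at B3LYP/def2-SVP plus 4.8 kcal/mol, with a margin of 0.5 kcal/mol (how far the span above reaches from its median); the margin is on the shift between the two levels alone, not on how accurate either level is. On this step: 10.1 kcal/mol plus 4.8 kcal/mol gives 14.9 kcal/mol; at B3LYP-D3(BJ)/def2-SVP the calculation gives 15.0 kcal/mol; the difference, 0.1 kcal/mol, is inside the margin.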